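`C[C:1](C)=[N+:5]=[N-:8].CO[C:3](C)=[CH2:7]`

Two methyl groups sit on C1 of the diazo compound `C[C:1](C)=[N+:5]=[N-:8]`, and that carbon carries no hydrogen. Its neighbour N5 bears the formal positive charge, and the terminal atom N8 bears the formal negative one. The other molecule, `CO[C:3](C)=[CH2:7]`, has a methoxy group and a methyl group on C3, and its double bond ends at C7, a methylene end with two hydrogens and no further group.

The step as drawn is `C[C:1](C)=[N+:5]=[N-:8].CO[C:3](C)=[CH2:7]>>CO[C@:3]1(C)[N:8]=[N:5][C:1](C)(C)[CH2:7]1`. Read along the labels, the new bonds join C1 to C7 and N8 to C3: the carbon with the two methyl groups is bonded to the methylene end, and the terminal nitrogen is bonded to the carbon with the methoxy group. Both C1-C7 and N8-C3 form in the same step. Three atoms from the first molecule and two from the second make up a five-membered ring. In the product this ring runs from C3 through N8 and N5 to C1, then through C7 back to C3, with a double bond between the two nitrogens. C7 stands as a ring methylene between C1, with its two methyl groups, and C3, with its methoxy and methyl groups. The drawn product carries no formal charges. C3 is a stereocentre, with four different groups on it, and the product is drawn as one configuration.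

These drawings fix which atoms end up bonded; the height of the barrier is a matter for the calculation. How high is the barrier between these two molecules and this ring?

Energies are electronic, at B3LYP-D3(BJ)/def2-SVP; the barrier is counted from the complex of the two partners; each number in a solvent rests on single points at the gas-phase geometries and is set against the gas phase; 0.5 kcal/mol or less counts as about the same. The calculation assigns the step a barrier of 18.1 kcal/mol in the gas phase. The conductor-like model leaves the barrier unchanged to the tenth of a kcal/mol in acetonitrile and leaves it unchanged to the tenth of a kcal/mol in toluene: both count as about the same as in the gas phase. SMD lowers the barrier by 0.1 kcal/mol in acetonitrile and lowers it by 0.3 kcal/mol in toluene: both count as about the same as in the gas phase. The conductor-like model and SMD lie within 0.5 kcal/mol of each other in the barrier, for each solvent. The charges are IAO charges. The labelled atoms are C1, N5 and N8 of the diazo unit and C3 and C7 of the carbon-carbon double bond, and at them C1-C7 and N8-C3 form while C1-N5 and C7-C3 each drop to a single bond. Signs aside, the labelled atoms bear 0.20 e less charge at the transition state than at the reactant end of the path. Of every 100 steps computed alike whose labelled atoms bear over 0.10 e less charge, signs aside, at the transition state, acetonitrile in the conductor-like model lowers the barrier in 31, leaves it about the same in 35 and raises it in 34: this step is one of the 35 with about the same barrier; in SMD acetonitrile leaves this step's barrier about the same.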